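`[OH+]=C([C:7](Cl)=[CH2:9])/[CH:4]=[CH:2]/Cl`

Which bonds have to be made and broken between C2, C4, C7 and C9 in `[OH+]=C([C:7](Cl)=[CH2:9])/[CH:4]=[CH:2]/Cl>>OC1=[CH:4][C@@H:2](Cl)[CH2:9][C+:7]1Cl`, and what barrier does this step carry in the calculation?

As drawn, from left to right, this step is a Nazarov cyclisation.

The one bond to be made is C9-C2: C9-C2 forms, and it joins the two ends of the carbon chain. No bond breaks in this step. C9-C7 drops to a single bond. C4-C2 drops to a single bond.

The reactant `[CH2:9]=[C:7](Cl)C(=[OH+])/[CH:4]=[CH:2]/Cl` is an open chain of five carbons with a formal positive charge on its oxygen. That oxygen carries one hydrogen and is double-bonded to the central carbon of the chain, the one carbon of the five that has no label. Two alkene arms stand on this central carbon. One arm is C7 double-bonded to C9: C7 bears a chlorine, and C9 is a terminal methylene with two hydrogens. The other arm is C4 double-bonded to C2: C4 bears one hydrogen, C2 bears one hydrogen and one chlorine, and the chlorine on C2 stands trans to the central carbon across that double bond.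

The product `OC1=[CH:4][C@@H:2](Cl)[CH2:9][C+:7]1Cl` holds a new five-membered carbocycle. Its positive charge is drawn on C7, which keeps its chlorine. C2 is now a stereocentre bearing its hydrogen and chlorine, and C9 is a ring methylene between C2 and C7. A new double bond runs from C4 to the central carbon, and that carbon now bears a hydroxyl group.

Barriers from the reactant at its lowest located minimum, in electronic energy, in the gas phase, on geometries optimised at B3LYP-D3(BJ)/def2-SVP.

23.4 kcal/mol at B3LYP/def2-SVP, 21.8 kcal/mol at B3LYP-D3(BJ)/def2-SVP: this step's barrier moves by -1.6 kcal/mol between the two.

For that change the class's median is -1.4 kcal/mol over 133 steps computed alike; eight of ten lie between -2.2 kcal/mol and -0.6 kcal/mol; this step lies inside that span.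

What to allow for on a next step of this class computed alike: 0.8 kcal/mol around the barrier at B3LYP/def2-SVP with the class's median added, as in eight of ten or more of these steps.

For this step too the sum came within the allowance: 22.0 kcal/mol, 0.2 kcal/mol from its barrier at B3LYP-D3(BJ)/def2-SVP; taken as it is, the barrier at B3LYP/def2-SVP misses that at B3LYP-D3(BJ)/def2-SVP by 1.6 kcal/mol; this step is one of the 133 steps counted.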